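A: One bond has to form and one has to break in `F[B-:5](F)([CH2:9][CH:8]=[CH2:7])[N+:3](Cc1ccccc1Cl)=[CH2:1]>>F[B:5](F)[N:3](Cc1ccccc1Cl)[CH2:1][CH2:7][CH:8]=[CH2:9]`: C7-C1 forms and C9-B5 breaks.

B: What else changes in the drawing?

A: N3-C1 drops to a single bond, C7-C8 drops to a single bond, and C8-C9 rises to a double bond. The B5-N3 bond is drawn single on both sides. On the left, B5 carries the formal negative charge and N3 the formal positive charge; on the right, both are neutral.

B: So where does the three-carbon chain end up?

A: On the left it is bonded to B5 through C9. On the right it is bonded to C1 through C7, and C9 is a methylene end of a new double bond. The step drawn here, read from left to right, is a transfer of the allyl group from boron to the imine carbon within the adduct of an allylborane with an imine, over a ring of six, giving an aminoborane.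

B: Which atoms make up that ring?

A: C1, N3, B5, C9, C8 and C7. At the saddle point these reacting atoms form a ring of six, in a chair. That saddle point and the minima on both sides were optimised at B3LYP-D3(BJ)/def2-SVP in gas phase, and every other level is a single point on those geometries.

B: Two questions, then. How high is the barrier over this ring, and how far does the number differ from one level to another? Give me your reference first.

A: Here the level is B3LYP-D3(BJ)/def2-SVP in the gas phase, energies are told in electronic energy and a barrier is measured from the reactant at its lowest located minimum, save where something else is named.

B: Start with the shifts. What does M06-2X/def2-TZVP do?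

A: With B3LYP-D3(BJ)/def2-SVP as the reference, M06-2X/def2-TZVP//B3LYP-D3(BJ)/def2-SVP gives a barrier, counted from the reactant at its lowest located minimum, that is 2.0 kcal/mol higher, in electronic energy in the gas phase.

B: And ωB97X-D/def2-SVP?

A: With B3LYP-D3(BJ)/def2-SVP as the reference, ωB97X-D/def2-SVP//B3LYP-D3(BJ)/def2-SVP gives a barrier, counted from the reactant at its lowest located minimum, that is 1.4 kcal/mol higher, in electronic energy in the gas phase.

B: Now the barriers themselves, in that order.

A: Level after level on the same structures (the saddle point and the minima on both sides, from B3LYP-D3(BJ)/def2-SVP), the barrier in electronic energy above the reactant at its lowest located minimum in the gas phase reads 5.3 kcal/mol at B3LYP-D3(BJ)/def2-SVP, 7.3 kcal/mol at M06-2X/def2-TZVP and 6.7 kcal/mol at ωB97X-D/def2-SVP.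

B: What about the energy between the two ends of the step?

A: For the reference level, the calculation gives a reaction energy of -24.0 kcal/mol at B3LYP-D3(BJ)/def2-SVP in the gas phase, in electronic energy, between the reactant and the product, each at its lowest located minimum.

A: Next comes a reaction energy of -26.2 kcal/mol at M06-2X/def2-TZVP//B3LYP-D3(BJ)/def2-SVP in the gas phase, in electronic energy, between the reactant and the product, each at its lowest located minimum.

A: The third entry is a reaction energy of -27.0 kcal/mol at ωB97X-D/def2-SVP//B3LYP-D3(BJ)/def2-SVP in the gas phase, in electronic energy, between the reactant and the product, each at its lowest located minimum.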